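The question asks how high the barrier of the step `COC/[N:8]=[C:5](\C)[CH:9]=[C:3](C)[CH3:1]>>COC[NH:8]/[C:5](C)=[CH:9]\[C:3](C)=[CH2:1]` is, and which kind of energy and which starting point that number belongs to.

N8 bears the methoxymethyl group and is double-bonded to C5, which carries a methyl group. C5 is joined to C9, a carbon with one hydrogen, and C9 is double-bonded to C3. C3 carries two methyl groups, and one of them is C1, the carbon that holds H1. H1-C1 breaks and H1-N8 forms. C1-C3 rises to a double bond and C9-C5 rises to a double bond, while C3-C9 drops to a single bond and C5-N8 drops to a single bond. As drawn, from left to right, this step is a [1,5] sigmatropic shift of hydrogen from a methyl group, cis to the imine carbon and facing the lone pair of nitrogen, to the nitrogen of a 1-azadiene, giving a dienamine.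

The forecaster reasoned that the migrating hydrogen must bridge two ends of a chain not preorganized for the transfer. It mistakenly judged that H1-C1 belongs to an unactivated methyl group, which would make the shift demanding; that methyl group is in fact allylic. The forecaster argued that nitrogen as the receiving end should lower the cost somewhat. The methyl groups on C5 and C3 were expected to give mild support. It concluded that the barrier would lie somewhat below the all-carbon case yet still be demanding. The forecaster reasoned that the imine carbon-nitrogen double bond should be worth more than a carbon-carbon double bond plus a nitrogen lone pair. It expected a further cost from trading the trisubstituted alkene at C3 for a terminal methylene at C1. Donation of the nitrogen lone pair into the diene should offset part of this. The forecaster concluded that the product would lie above the reactant.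

For the numbers, energies are given in electronic energy at ωB97M-V/def2-TZVP//B3LYP-D3(BJ)/def2-SVP in the gas phase and a barrier is counted from the reactant at its lowest located minimum, unless something else is named. The calculation gives a 26.6 kcal/mol barrier at ωB97M-V/def2-TZVP//B3LYP-D3(BJ)/def2-SVP in the gas phase, in electronic energy, above the reactant at its lowest located minimum. The blind forecast of 36.0 kcal/mol for the barrier in electronic energy above the reactant at its lowest located minimum at ωB97M-V/def2-TZVP//B3LYP-D3(BJ)/def2-SVP in the gas phase was 9.4 kcal/mol too high.

The first kind beyond the bare electronic energy is zero-point energy, which brings a 24.3 kcal/mol barrier at ωB97M-V/def2-TZVP//B3LYP-D3(BJ)/def2-SVP in the gas phase, in electronic energy with zero-point energy, above the reactant at its lowest located minimum. The enthalpy of activation is the enthalpy of the saddle point minus that of the reactant: it holds the electronic energy, the zero-point energy and the thermal energy of the molecule, and no entropy term. For this quantity the saddle point stands at a 23.6 kcal/mol barrier at ωB97M-V/def2-TZVP//B3LYP-D3(BJ)/def2-SVP in the gas phase, in enthalpy, above the reactant at its lowest located minimum. Free energy comes next, with a 25.7 kcal/mol barrier at ωB97M-V/def2-TZVP//B3LYP-D3(BJ)/def2-SVP in the gas phase, in free energy (harmonic, 1 atm), above the reactant at its lowest located minimum. Going from electronic energy to free energy (harmonic, 1 atm) at B3LYP-D3(BJ)/def2-SVP in the gas phase moves the barrier, counted from the reactant at its lowest located minimum, by 0.9 kcal/mol: the two values count as about the same. With the low modes after Grimme the figure becomes a 25.3 kcal/mol barrier at ωB97M-V/def2-TZVP//B3LYP-D3(BJ)/def2-SVP in the gas phase, in free energy (low modes after Grimme, 1 atm), above the reactant at its lowest located minimum. At the other standard state the same treatment gives a 25.3 kcal/mol barrier at ωB97M-V/def2-TZVP//B3LYP-D3(BJ)/def2-SVP in the gas phase, in free energy (low modes after Grimme, 1 M), above the reactant at its lowest located minimum.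

The count can also start from the end of the path itself, and from there the climb comes out as a 25.4 kcal/mol barrier at ωB97M-V/def2-TZVP//B3LYP-D3(BJ)/def2-SVP in the gas phase, in electronic energy, above the minimum at the reactant end of the path.

The step ends with a -0.1 kcal/mol reaction energy at ωB97M-V/def2-TZVP//B3LYP-D3(BJ)/def2-SVP in the gas phase, in electronic energy, between the reactant and the product, each at its lowest located minimum. The path shows a -1.4 kcal/mol reaction energy at ωB97M-V/def2-TZVP//B3LYP-D3(BJ)/def2-SVP in the gas phase, in electronic energy, between the minima at the two ends of the path. The path also shows a -2.3 kcal/mol reaction energy at B3LYP-D3(BJ)/def2-SVP in the gas phase, in electronic energy, between the minima at the two ends of the path. The blind forecast of 5.0 kcal/mol for the reaction energy in electronic energy between the reactant and the product, each at its lowest located minimum at ωB97M-V/def2-TZVP//B3LYP-D3(BJ)/def2-SVP in the gas phase was 5.1 kcal/mol too high.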